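`Clc1ccc[n:9]c1.FC(F)(F)[C:3](=[O:8])[O:6][OH:1]`

Make N9-O1 and H1-O8, break O1-H1 and O1-O6: read those bonds off the drawing, `Clc1ccc[n:9]c1.FC(F)(F)[C:3](=[O:8])[O:6][OH:1]>>Clc1ccc[n+:9]([O-:1])c1.FC(F)(F)[C:3]([OH:8])=[O:6]`. The step drawn here, read from left to right, is an oxidation of a pyridine at nitrogen to its N-oxide by a peracid. What stands on the left? One molecule is a pyridine, a ring of six atoms with a chlorine on one of its carbons. Where is that chlorine? Its carbon is separated from N9 by a single ring carbon, which carries a hydrogen. N9 has two ring carbons as its neighbours, each with a hydrogen, and it bears no formal charge. The other molecule on the left is trifluoroperacetic acid. C3 carries a trifluoromethyl group, a double bond to O8 and a single bond to O6; O6 is bonded to O1, and O1 carries H1. And on the right? The ring has become the N-oxide, with O1 bonded to N9, a formal plus charge on N9 and a formal minus charge on O1. The second product is trifluoroacetic acid, in which the former H1 sits on O8. Now trace the atoms for yourself. O1 leaves O6 and passes to N9, while H1 leaves O1 and passes to O8. What happens at C3? C3-O8 drops to a single bond and O6-C3 rises to a double bond. O6, once bonded to two atoms, is bonded to C3 alone. Electronic energies in the gas phase are used throughout; reaction energies are differences between the separate, relaxed molecules of the two sides; the geometries come from B3LYP-D3(BJ)/def2-SVP and stay the same at both levels. For this step the calculation gives a reaction energy of -28.1 kcal/mol at B3LYP-D3(BJ)/def2-SVP and of -23.8 kcal/mol at ωB97M-V/def2-TZVP; that is a shift of +4.3 kcal/mol. In this class, with 58 steps counted, the same change of level shifts the reaction energy by +4.1 kcal/mol in the median, by +3.8 kcal/mol to +5.0 kcal/mol in eight of ten; this step, one of those counted, lies inside that span. Given a further step of the class, add 4.1 kcal/mol to the value at B3LYP-D3(BJ)/def2-SVP, and the result estimates that step's reaction energy at ωB97M-V/def2-TZVP, allowing 0.9 kcal/mol (how far that span reaches from its median); what the margin covers is the shift's spread among the counted steps, not the error of either level. On this step: -28.1 kcal/mol plus 4.1 kcal/mol gives -24.0 kcal/mol; the value computed at ωB97M-V/def2-TZVP is -23.8 kcal/mol; the two values lie 0.2 kcal/mol apart, inside the margin; taken over unchanged, the value at B3LYP-D3(BJ)/def2-SVP would lie 4.3 kcal/mol from the one at ωB97M-V/def2-TZVP.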